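The forecaster could see the structures, the bonds that change, the level and the medium; it could see no number of the calculation. The reaction as drawn is `C/[N:7]=[CH:5]/C.C#[C:6][CH2:1][NH2:9]>>[NH:9]=[CH2:1].C#[C:6][CH:5](C)[NH:7]C`. Partner A is `C#[C:6][CH2:1][NH2:9]`, which bears C1, H9, C6 and N9, and partner B is `C/[CH:5]=[N:7]/C`, which bears C5 and N7. In partner A the methylene carbon C1 carries both the alkyne carbon C6 and the amine nitrogen N9, and N9 carries H9. In partner B the carbon C5 is doubly bonded to N7, and each of these two atoms bears a methyl group. Two bonds form, C6-C5 and H9-N7, and two break, C1-C6 and N9-H9. C1-N9 rises to a double bond and C5-N7 drops to a single bond. The reacting atoms H9, N9, C1, C6, C5 and N7 form a ring of six atoms at the transition state. The products are `[CH2:1]=[NH:9]`, which holds C1 and N9, and `C#[C:6][CH:5](C)[NH:7]C`, which holds C6, H9, C5 and N7.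

The forecaster pictured the step as an ene-type transfer in which the migrating fragment would be a whole alkyne carbon in place of a hydrogen. The forecaster reasoned that moving such a carbon between two partners would be far more demanding than moving a hydrogen. The forecaster thought that C6 would have to stay partly bonded to both C1 and C5 while keeping its triple bond. The forecaster judged that the orbital on C6 would be poorly suited to bridging two centres across the ring. The alkyne was expected to help somewhat, and the hydrogen transfer between the two nitrogens was expected to be easy. The forecaster concluded that the carbon transfer would still leave a demanding barrier, and it attached a single figure to it. The forecaster reasoned that one imine and one amine would be exchanged for another imine and another amine. A balanced transfer of this kind should have its transition state near the middle of the path. The breaking bond C1-C6 was expected to be stretched, and the forming bond C6-C5 was expected to be somewhat longer still.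

Energies come next. Barriers are counted from the complex of the two partners; unless something else is named they are given in electronic energy, in the gas phase, at B3LYP-D3(BJ)/def2-SVP. The step carries a reaction energy of 6.8 kcal/mol in electronic energy between the minima at the two ends of the path at B3LYP-D3(BJ)/def2-SVP in the gas phase. For the climb, one functional gives a barrier of 62.7 kcal/mol in electronic energy above the complex of the two partners at M06-2X/def2-TZVP//B3LYP-D3(BJ)/def2-SVP in the gas phase. A second one gives a barrier of 65.0 kcal/mol in electronic energy above the complex of the two partners at ωB97M-V/def2-TZVP//B3LYP-D3(BJ)/def2-SVP in the gas phase. Beside these stands a barrier of 56.7 kcal/mol in electronic energy above the complex of the two partners at B3LYP-D3(BJ)/def2-SVP in the gas phase. The blind forecast of 40.0 kcal/mol for the barrier in electronic energy above the complex of the two partners at B3LYP-D3(BJ)/def2-SVP in the gas phase was 16.7 kcal/mol too low.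

How is that climb shared out between the partners? The calculation finds an electronic distortion energy of partner A of 72.1 kcal/mol at B3LYP-D3(BJ)/def2-SVP in the gas phase. Partner B carries an electronic distortion energy of partner B of 15.8 kcal/mol at B3LYP-D3(BJ)/def2-SVP in the gas phase. Once distorted, the pair meets with an electronic interaction energy of -39.7 kcal/mol between the two distorted partners at the transition state at B3LYP-D3(BJ)/def2-SVP in the gas phase. In the frontier orbitals, the gap from the HOMO of partner A to the LUMO of partner B at B3LYP-D3(BJ)/def2-SVP, 6.8 eV, is smaller than the gap from the HOMO of partner B to the LUMO of partner A at B3LYP-D3(BJ)/def2-SVP, 7.5 eV.

Now the geometry. The new carbon-carbon bond reaches a C6-C5 distance of 1.48 Å at the product end of the path, and the optimised saddle point has a C6-C5 distance of 1.96 Å at the transition state. The forecast of 2.20 Å for C6-C5 was 0.24 Å too long. The bond that breaks starts from a C1-C6 distance of 1.48 Å at the reactant end of the path and stands at a C1-C6 distance of 1.80 Å at the transition state. The forecast of 2.10 Å for C1-C6 was 0.30 Å too long. The hydrogen in transit sits between the nitrogens with an N9-H9 distance of 1.41 Å and an H9-N7 distance of 1.17 Å. The saddle point has a single imaginary frequency of 934i cm-1. N9-H9 makes up 56% of the stretching of the four forming and breaking bonds in the imaginary mode, and H9-N7 makes up 35% of the stretching of the four forming and breaking bonds in the imaginary mode. The path has a single stage.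

How far has each bond come? The bond orders are of Wiberg's kind, in the IAO basis and the charges are IAO charges. Partner A has taken up 0.08 e of charge at the transition state, and partner B has given up 0.08 e of charge at the transition state. The bond order of H9-N7 at the transition state, 0.56, is larger than that of C6-C5, 0.47. The bond order of N9-H9 at the transition state, 0.34, is smaller than that of C1-C6, 0.64. C6-C5 stands at 46% of its change in bond order at the transition state, and C1-C6 stands at 39% of its change in bond order. H9-N7 stands at 63% of its change in bond order, and N9-H9 stands at 65% of its change in bond order. Along the path N9-H9 and H9-N7 change together. The four forming and breaking bonds have made 53% of their change in bond order on average at the transition state. The blind forecast that the transition state would be central holds: the transition state is central.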